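`C=C[N:4]=[N+:9]=[N-:5].CC(=O)N(C)C[C:6]#[CH:2]>>C=C[n:4]1[n:9][n:5][cH:2][c:6]1CN(C)C(C)=O`

`C=C[N:4]=[N+:9]=[N-:5].COC(=O)CC[C:6]#[CH:2]>>C=C[n:4]1[n:9][n:5][cH:2][c:6]1CCC(=O)OC`

Taken from left to right as drawn, the one reaction is a 1,3-dipolar cycloaddition of an azide to an alkyne and so is the other.

Both reactions have the same azide on the left-hand side, a chain of three nitrogen atoms, N4, N9 and N5, with a vinyl group on N4. Its partner in each is a terminal alkyne, with a hydrogen atom on C2 and a methylene group on C6. The right-hand side of each reaction is a single molecule with a five-membered ring of three nitrogen atoms and two carbon atoms. Two bonds are new there, the same in both members: N4-C6 forms and N5-C2 forms, and the ring runs N4, N9, N5, C2, C6. No pair of bonded atoms comes apart. The triple bond of the alkyne is gone, and so are the formal charges of the azide chain. In the acetyl(methyl)amino member the methylene on C6 carries the acetyl(methyl)amino group, attached through its nitrogen atom. In the (methoxycarbonyl)methyl member that methylene carries the (methoxycarbonyl)methyl group, attached through its carbon atom. This group is the one change between the members. On both sides of each reaction the methylene stands between it and C6, and the atom that attaches it lies two bonds from C6.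

Right-hand side less left-hand side, taken between the separate, relaxed molecules of the two sides: that is either member's reaction energy; the reaction energies compared are electronic ones, for the gas phase; lower means further towards the negative; at 1.0 kcal/mol or less apart, two reaction energies are too close to call; the same structures, those optimised at B3LYP-D3(BJ)/def2-SVP, are used at both levels. The acetyl(methyl)amino member's reaction energy at B3LYP/def2-SVP amounts to -68.8 kcal/mol, the (methoxycarbonyl)methyl member's to -65.7 kcal/mol: the acetyl(methyl)amino member is lower in reaction energy by 3.1 kcal/mol. At B3LYP-D3(BJ)/def2-SVP the acetyl(methyl)amino member shows a reaction energy of -76.0 kcal/mol, the (methoxycarbonyl)methyl member one of -72.8 kcal/mol; the two differ by 3.2 kcal/mol, with the acetyl(methyl)amino member the lower. The (methoxycarbonyl)methyl member's reaction energy less the acetyl(methyl)amino member's equals the energy of an exchange on paper, in which the (methoxycarbonyl)methyl member's reaction runs forwards and the acetyl(methyl)amino member's backwards. The shifts from B3LYP/def2-SVP to B3LYP-D3(BJ)/def2-SVP are -7.2 kcal/mol (the acetyl(methyl)amino member) and -7.1 kcal/mol (the (methoxycarbonyl)methyl member); that takes the difference from +3.1 kcal/mol to +3.2 kcal/mol: a change of 0.1 kcal/mol. Within the class (420 counted pairs from 327 reactions), the median sizes are 6.4 kcal/mol for the shift of a reaction energy and 0.5 kcal/mol for the change of a difference; in eight pairs out of ten the change stays at 1.0 kcal/mol or less; for the 267 pairs that can be ranked at B3LYP/def2-SVP, the ranking at B3LYP-D3(BJ)/def2-SVP is the same in 229, reversed in 3 and too close to call in 35; this pair was itself counted. In the case of one more pair from this class, take the difference as it stands at B3LYP/def2-SVP and use that value at B3LYP-D3(BJ)/def2-SVP: eight pairs out of ten stay within 1.0 kcal/mol; in 229 of the 267 ranked pairs the lower member stays the same; single reaction energies are shifted at least twice as much, 6.4 kcal/mol against 0.5 kcal/mol in the median; whether either level is right in itself, these counts do not say. Held against that rule, this pair's difference changes by 0.1 kcal/mol, within the rule's 1.0 kcal/mol; the acetyl(methyl)amino member stays the lower member, at B3LYP/def2-SVP and at B3LYP-D3(BJ)/def2-SVP.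

How often such an estimate holds was counted on some computed cases of the class; for further cases it may hold less often.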